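Bonds to make, as drawn in `Cl[C:3]1=[CH:1]C[CH:4]=[CH:8]1.C1CC[C:5](=[S:6])CC1>>Cl[C:3]1=[CH:8][C@H:4]2C[C@@H:1]1[C:5]1(CCCCC1)[S:6]2`: C1-C5 forms and C4-S6 forms. Nothing is drawn as breaking outright; what gives way are double bonds. C1-C3 drops to a single bond, C8-C4 drops to a single bond, C5-S6 drops to a single bond, and C3-C8 rises to a double bond.

Now the two molecules. The five-membered ring `Cl[C:3]1=[CH:1]C[CH:4]=[CH:8]1` carries one chlorine and one methylene group. The other molecule, `[S:6]=[C:5]1CCCCC1`, is a six-membered ring with a carbon-sulfur double bond on it. In the chlorinated ring, C3 holds the chlorine and is bonded to C1 and C8. The reacting ends are C1 and C4, with the methylene group between them. These two ends are unalike: C1 is a direct neighbour of C3, while C8 stands between C4 and C3. C5 and S6 can therefore land on them in two ways, and that is the fork.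

On the sulfur far from inner substituent path, C1-C5 forms and C4-S6 forms in the same step, giving `ClC1=C[C@H]2C[C@@H]1C1(CCCCC1)S2`. On the sulfur near inner substituent path, drawn as `Cl[C:3]1=[CH:1]C[CH:4]=[CH:8]1.C1CC[C:5](=[S:6])CC1>>Cl[C:3]1=[CH:8][C@H:4]2C[C@@H:1]1[S:6][C:5]21CCCCC1`, C4-C5 forms and C1-S6 forms, giving `Cl[C:3]1=[CH:8][C@H:4]2C[C@@H:1]1[S:6][C:5]21CCCCC1`. Both products are bridged: C1 and C4 are linked through the methylene group, through C3 and C8, and through C5 and S6. C5 stays in its original ring, so it becomes a spiro centre. The products differ in which bridgehead carries S6.

That leaves the open questions. How far have the new bonds come at each transition state? How high is each barrier above the common zero of the separated molecules? And what sets the two transition states apart?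

A convention for what comes next: by bond order is meant the Wiberg bond order in the IAO basis, by charge the IAO charge, at B3LYP-D3(BJ)/def2-SVP. Take the sulfur far from inner substituent path. C1-C5 has covered 38% of the way to its product bond order at the transition state of the sulfur far from inner substituent path, and C4-S6 has covered 31% of the way to its product bond order. Now the sulfur near inner substituent path. C4-C5 has covered 36% of the way to its product bond order at the transition state of the sulfur near inner substituent path, and C1-S6 has covered 33% of the way to its product bond order. How do these two new bonds stand against each other? At the transition state of the sulfur near inner substituent path, C4-C5 and C1-S6 are about equally far along. And where along the reaction do the two saddle points lie? The transition state is early in both paths.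

Now the heights. The level is ωB97M-V/def2-TZVP//B3LYP-D3(BJ)/def2-SVP in the gas phase, the energies are given in electronic energy and a barrier is counted from the separated molecules, unless something else is named. Both paths start from the same two molecules, so the barriers can be set directly side by side. From the sulfur near inner substituent path to the sulfur far from inner substituent path the barrier in electronic energy above the separated molecules at ωB97M-V/def2-TZVP//B3LYP-D3(BJ)/def2-SVP in the gas phase goes down by 1.1 kcal/mol, from 9.6 kcal/mol to 8.5 kcal/mol. For the fork as a whole, the sulfur far from inner substituent path is favoured over the sulfur near inner substituent path, of the paths computed.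

What about the products? On that side of the fork, the reaction energy in electronic energy between the separate, relaxed molecules of the two sides at ωB97M-V/def2-TZVP//B3LYP-D3(BJ)/def2-SVP in the gas phase on the sulfur near inner substituent path, -30.0 kcal/mol, and that on the sulfur far from inner substituent path, -30.4 kcal/mol, are about the same.

Back to the saddle points, atom by atom, with the charges. At C1 and C4 in turn, the calculation has -0.14 e on C1 at the transition state of the sulfur far from inner substituent path and -0.08 e on C4. The other path has -0.11 e on C1 at the transition state of the sulfur near inner substituent path and -0.12 e on C4. Next, the carbon of the thiocarbonyl unit: the charge on C5 at the transition state of the sulfur near inner substituent path, -0.07 e, and that at the transition state of the sulfur far from inner substituent path, -0.06 e, are about the same. And its sulfur: the charge on S6 at the transition state of the sulfur far from inner substituent path, -0.15 e, is more negative than that at the transition state of the sulfur near inner substituent path, -0.12 e.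

One question remains: how far does the gap hang on the method used for the geometries? The barrier in electronic energy above the separated molecules at B3LYP-D3(BJ)/def2-SVP in the gas phase on the sulfur near inner substituent path, 3.9 kcal/mol, is higher than that on the sulfur far from inner substituent path, 2.1 kcal/mol.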